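In `C[Si:3](C)(C)[N:1](c1cccnc1)[CH:7]=[O:4]>>C[Si:3](C)(C)[O:4]/[CH:7]=[N:1]/c1cccnc1`, Si3-O4 forms. Si3-N1 breaks. In the reactant, N1 carries three groups: the trimethylsilyl group through Si3, the pyridine ring through a ring carbon, and the formyl carbon C7, which holds O4 by a double bond. In the product, Si3 stands on O4 and N1 keeps the ring. The drawn structures also demand a change in the link between the two heteroatoms: N1-C7 rises to a double bond, and C7-O4 drops to a single bond. The step drawn here, read from left to right, is a 1,3-shift of a silyl group from nitrogen to oxygen.

N1 and O4 are both joined to C7, so the silyl group travels between two neighbours of one carbon. The pyridine ring and the three methyl groups on silicon are drawn alike on both sides. What stays open concerns energy. How high is the saddle point between these two structures, and how much does its quoted height depend on the method used for the energy? Where does the step end?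

A height needs a convention: the level is ωB97M-V/def2-TZVP//B3LYP-D3(BJ)/def2-SVP in the gas phase and the energies are given in electronic energy, unless something else is named; a barrier is counted from the reactant at its lowest located minimum. The calculation arrives at a barrier in electronic energy above the reactant at its lowest located minimum at ωB97M-V/def2-TZVP//B3LYP-D3(BJ)/def2-SVP in the gas phase that comes to 18.5 kcal/mol.

That figure is one of several for the same saddle point. What becomes of it when the geometries stay as optimised and the energy method changes? The barrier in electronic energy above the reactant at its lowest located minimum in the gas phase, always with the saddle point and the minima on both sides as optimised at B3LYP-D3(BJ)/def2-SVP, comes to 20.0 kcal/mol at B3LYP-D3(BJ)/def2-SVP, 19.1 kcal/mol at M06-2X/6-31G(d), 18.8 kcal/mol at PBE0-D3(BJ)/def2-SVP and 18.5 kcal/mol at ωB97M-V/def2-TZVP. The natural reference for each comparison is the level that supplied those geometries. Against that reference, going from B3LYP-D3(BJ)/def2-SVP to M06-2X/6-31G(d)//B3LYP-D3(BJ)/def2-SVP, in electronic energy in the gas phase, moves the barrier, counted from the reactant at its lowest located minimum, by 0.9 kcal/mol, which counts as about the same. In the second comparison, going from B3LYP-D3(BJ)/def2-SVP to PBE0-D3(BJ)/def2-SVP//B3LYP-D3(BJ)/def2-SVP, in electronic energy in the gas phase, lowers the barrier, counted from the reactant at its lowest located minimum, by 1.2 kcal/mol.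

There remains the other end of the path, the product `C[Si](C)(C)O/C=N/c1cccnc1`. The step has a 1.7 kcal/mol reaction energy in electronic energy between the minima at the two ends of the path at B3LYP-D3(BJ)/def2-SVP in the gas phase. It also shows a 0.1 kcal/mol reaction energy in electronic energy between the minima at the two ends of the path at ωB97M-V/def2-TZVP//B3LYP-D3(BJ)/def2-SVP in the gas phase.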